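I start with what is drawn. The nitrone is `C=C/[CH:4]=[N+:6](/C)[O-:7]`. C4 carries one hydrogen and a vinyl group, and it is double-bonded to N6. N6 carries a methyl group and O7. N6 bears the positive charge and O7 the negative one. The alkyne is `CC(=O)OC[C:2]#[C:3]C`. C3 carries a methyl group. C2 carries a methylene group, and that methylene holds the ester oxygen of an acetate.

Now the fork. Each path makes two new bonds, one from C4 and one from O7. Path 1 is `C=C/[CH:4]=[N+:6](/C)[O-:7].CC(=O)OC[C:2]#[C:3]C>>C=C[C@H:4]1[N:6](C)[O:7][C:2](COC(C)=O)=[C:3]1C`. There C4-C3 forms and O7-C2 forms. Path 2 is `C=C/[CH:4]=[N+:6](/C)[O-:7].CC(=O)OC[C:2]#[C:3]C>>C=C[C@@H:4]1[N:6](C)[O:7][C:3](C)=[C:2]1COC(C)=O`. There C4-C2 forms and O7-C3 forms. The partners are the same on both paths. Only the pairing of the ends differs. Path 1 puts the methyl-bearing alkyne carbon next to C4. Path 2 puts the alkyne carbon with the ester-bearing methylene next to C4. On both paths C4-N6 drops to a single bond. The alkyne bond is drawn triple at the start and double in the product. Each product holds a five-membered ring of C4, N6, O7 and both alkyne carbons.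

What can I get from the structures alone? The forecaster reasoned that the barriers would lie close together. The forecaster reasoned that the ester oxygen would draw weakly on C2 and that the methyl group would donate mildly to C3. The forecaster expected that C2 would be the slightly electron-poor end of the alkyne, but that is probably mistaken, as these groups should leave C3 the electron-poor end. From that premise the forecaster argued that C4 would seek out C2 and that O7 would then close onto C3, probably mistaking C4 for the nucleophilic end, which in a nitrone is the oxygen. The forecaster judged that the larger group beside C4 would offset that preference slightly on path 2. The forecaster expected that path 2 would have the lower barrier by a small margin.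

Energies are given in electronic energy at ωB97M-V/def2-TZVP//B3LYP-D3(BJ)/def2-SVP in the gas phase and a barrier is counted from the separated molecules, unless something else is named. The blind forecast that path 2 would have the lower barrier holds: the barrier in electronic energy above the separated molecules at ωB97M-V/def2-TZVP//B3LYP-D3(BJ)/def2-SVP in the gas phase on path 1, 13.7 kcal/mol, is higher than that on path 2, 11.8 kcal/mol. On the size of the gap, the blind forecast of 1.2 kcal/mol for the gap by which path 2 would lie below the other, both barriers taken in electronic energy above the separated molecules at ωB97M-V/def2-TZVP//B3LYP-D3(BJ)/def2-SVP in the gas phase, came out 0.7 kcal/mol too small, which counts as a hit.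

Now the geometry. I walk each path to its saddle point. In each transition state the reacting atoms form a ring of five atoms. I take path 1 now. Its saddle point has C4-C3 at 2.19 Å and O7-C2 at 2.03 Å at the transition state of path 1. I turn to path 2. Its saddle point has C4-C2 at 2.23 Å and O7-C3 at 2.03 Å at the transition state of path 2.

Lengths alone leave me short of a measure of progress. Bond orders are Wiberg bond orders in the IAO basis, at B3LYP-D3(BJ)/def2-SVP. Back on path 1, C4-C3 has covered 35% of the way to its product bond order at the transition state of path 1, and O7-C2 has covered 34% of the way to its product bond order. Back on path 2, C4-C2 has covered 33% of the way to its product bond order at the transition state of path 2, and O7-C3 has covered 33% of the way to its product bond order. O7-C3 and C4-C2 are about equally far along at the transition state of path 2. Where do the two saddle points stand along their paths? The transition state is early in both paths.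

I set the two barriers side by side. The barrier in electronic energy above the separated molecules at ωB97M-V/def2-TZVP//B3LYP-D3(BJ)/def2-SVP in the gas phase of path 2 lies 1.9 kcal/mol below that of path 1. Path 2 is favoured over path 1, of the paths computed.

What about the two products? The reaction energy in electronic energy between the separate, relaxed molecules of the two sides at ωB97M-V/def2-TZVP//B3LYP-D3(BJ)/def2-SVP in the gas phase on path 1, -46.8 kcal/mol, is higher than that on path 2, -50.1 kcal/mol.

One pair of barriers remains for me to read. The barrier in electronic energy above the separated molecules at B3LYP-D3(BJ)/def2-SVP in the gas phase on path 2, 7.1 kcal/mol, is lower than that on path 1, 9.4 kcal/mol.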